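A: Start with the bonds. In `C1C[O:3][CH:9]([CH3:4])[O:1]1` the carbon C9 carries the hydrogen H9 and the methyl carbon C4. C9-H9 breaks, C4-C9 breaks, and C4-H9 forms.

B: So methane, `[CH4:4]`, leaves from a single carbon. What stays?

A: The ring `C1C[O:3][C-:9]=[O+:1]1`. As drawn, C9 holds a negative formal charge, O1 a positive one, and C9-O1 gains double-bond character. The ring of the drawn molecule still has five members.

B: And the reacting atoms at the saddle point?

A: C9, H9 and C4 form a three-membered ring there. The oxygen bonds of C9 lie outside that ring.

B: At which level was the geometry found?

A: The saddle point and the minima on both sides of it were optimised at B3LYP-D3(BJ)/def2-SVP. Every other level is a single point on those geometries.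

B: Then a convention, please, ahead of any energy.

A: Here it is: unless something else is named, an energy here is an electronic energy at B3LYP-D3(BJ)/def2-SVP in the gas phase, and a barrier is counted from the minimum at the reactant end of the path.

B: Good. How far does the barrier of this one step differ from level to level? Begin with the dispersion term.

A: On that term, at B3LYP-D3(BJ)/def2-SVP, in electronic energy, the D3(BJ) dispersion term moves the barrier, counted from the minimum at the reactant end of the path, by 0.6 kcal/mol, which counts as about the same.

B: Now the two levels with the other basis set. Which way does each shift go, and by how much?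

A: For one of them, going from B3LYP-D3(BJ)/def2-SVP to M06-2X/def2-TZVP//B3LYP-D3(BJ)/def2-SVP, in electronic energy in the gas phase, raises the barrier, counted from the minimum at the reactant end of the path, by 6.0 kcal/mol.

B: And the other?

A: There, going from B3LYP-D3(BJ)/def2-SVP to ωB97M-V/def2-TZVP//B3LYP-D3(BJ)/def2-SVP, in electronic energy in the gas phase, raises the barrier, counted from the minimum at the reactant end of the path, by 5.6 kcal/mol.

B: How high are the barriers themselves, in the same order?

A: For this saddle point, the barrier in electronic energy above the minimum at the reactant end of the path in the gas phase, always with the saddle point and the minima on both sides as optimised at B3LYP-D3(BJ)/def2-SVP, comes to 80.0 kcal/mol at B3LYP-D3(BJ)/def2-SVP, 80.5 kcal/mol at B3LYP/def2-SVP, 86.0 kcal/mol at M06-2X/def2-TZVP and 85.6 kcal/mol at ωB97M-V/def2-TZVP.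

B: What about the reaction energies between the two end minima? Take the geometry's own level as the start.

A: The calculation finds a 36.9 kcal/mol reaction energy in electronic energy between the minima at the two ends of the path at B3LYP-D3(BJ)/def2-SVP in the gas phase.

B: With the dispersion term left out?

A: The single points yield a 36.4 kcal/mol reaction energy in electronic energy between the minima at the two ends of the path at B3LYP/def2-SVP//B3LYP-D3(BJ)/def2-SVP in the gas phase.

B: Then the remaining two levels.

A: One of them has a 37.1 kcal/mol reaction energy in electronic energy between the minima at the two ends of the path at M06-2X/def2-TZVP//B3LYP-D3(BJ)/def2-SVP in the gas phase.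

B: And the final one?

A: It comes out as a 35.1 kcal/mol reaction energy in electronic energy between the minima at the two ends of the path at ωB97M-V/def2-TZVP//B3LYP-D3(BJ)/def2-SVP in the gas phase.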